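`C[S@:5](=[O:7])[S:6][CH2:4]c1cccc(C(F)(F)F)c1`

Take the starting material as a chemist draws it. S5 carries a methyl group and the oxygen O7, and it is joined to a second sulfur, S6. S6 is bonded to C4, a benzylic carbon that bears the hydrogen H4 and a benzene ring with a trifluoromethyl group meta to C4. The step in question is `C[S@:5](=[O:7])[S:6][CH2:4]c1cccc(C(F)(F)F)c1>>C[S:5][OH:7].FC(F)(F)c1cccc([CH:4]=[S:6])c1`. From the drawing, H4-O7 forms, H4-C4 breaks and S6-S5 breaks. C4-S6 rises to a double bond and S5-O7 drops to a single bond. The step drawn here, read from left to right, is a syn elimination of a thiosulfinate over five centres, giving a thiocarbonyl compound and a sulfenic acid.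

The saddle point and the minima on both sides were optimised at B3LYP-D3(BJ)/def2-SVP, and every other level here is a single point on those structures. At the saddle point, the reacting atoms H4, O7, S5, S6 and C4 form a ring of five atoms. Anyone planning around this step wants a barrier, and a barrier always belongs to some level. How high is this one, and how far does the number differ from level to level?

Read every energy as electronic energy at B3LYP-D3(BJ)/def2-SVP in the gas phase unless the sentence names something else, and every barrier as measured from the reactant at its lowest located minimum.

Start with the levels that keep the basis set of the geometry's own level. In electronic energy in the gas phase, the change from B3LYP-D3(BJ)/def2-SVP to B3LYP/def2-SVP//B3LYP-D3(BJ)/def2-SVP lowers the barrier, counted from the reactant at its lowest located minimum, by 2.3 kcal/mol. Next on that basis set, in electronic energy in the gas phase, the change from B3LYP-D3(BJ)/def2-SVP to PBE0-D3(BJ)/def2-SVP//B3LYP-D3(BJ)/def2-SVP moves the barrier, counted from the reactant at its lowest located minimum, by 0.5 kcal/mol, which counts as about the same. Now come the two levels with a different basis set. To begin with, in electronic energy in the gas phase, the change from B3LYP-D3(BJ)/def2-SVP to B3LYP-D3(BJ)/def2-TZVP//B3LYP-D3(BJ)/def2-SVP raises the barrier, counted from the reactant at its lowest located minimum, by 6.4 kcal/mol. Then, in electronic energy in the gas phase, the change from B3LYP-D3(BJ)/def2-SVP to M06-2X/def2-TZVP//B3LYP-D3(BJ)/def2-SVP raises the barrier, counted from the reactant at its lowest located minimum, by 7.6 kcal/mol.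

What do the barriers themselves come to? The starting figure is a 15.8 kcal/mol barrier at B3LYP-D3(BJ)/def2-SVP in the gas phase, in electronic energy, above the reactant at its lowest located minimum. In the same order of levels, the calculation has a 13.5 kcal/mol barrier at B3LYP/def2-SVP//B3LYP-D3(BJ)/def2-SVP in the gas phase, in electronic energy, above the reactant at its lowest located minimum. Next stands a 15.3 kcal/mol barrier at PBE0-D3(BJ)/def2-SVP//B3LYP-D3(BJ)/def2-SVP in the gas phase, in electronic energy, above the reactant at its lowest located minimum. Then comes a 22.2 kcal/mol barrier at B3LYP-D3(BJ)/def2-TZVP//B3LYP-D3(BJ)/def2-SVP in the gas phase, in electronic energy, above the reactant at its lowest located minimum. The final entry is a 23.4 kcal/mol barrier at M06-2X/def2-TZVP//B3LYP-D3(BJ)/def2-SVP in the gas phase, in electronic energy, above the reactant at its lowest located minimum.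

Now the far side of the step, the thiocarbonyl compound and the sulfenic acid as separate molecules. The geometry's own level gives a reaction energy of 14.3 kcal/mol at B3LYP-D3(BJ)/def2-SVP in the gas phase, in electronic energy, between the separate, relaxed molecules of the two sides. Alongside it stands a reaction energy of 5.7 kcal/mol at B3LYP/def2-SVP//B3LYP-D3(BJ)/def2-SVP in the gas phase, in electronic energy, between the separate, relaxed molecules of the two sides. Next comes a reaction energy of 16.9 kcal/mol at PBE0-D3(BJ)/def2-SVP//B3LYP-D3(BJ)/def2-SVP in the gas phase, in electronic energy, between the separate, relaxed molecules of the two sides. Then there is a reaction energy of 20.8 kcal/mol at B3LYP-D3(BJ)/def2-TZVP//B3LYP-D3(BJ)/def2-SVP in the gas phase, in electronic energy, between the separate, relaxed molecules of the two sides. The final entry is a reaction energy of 17.6 kcal/mol at M06-2X/def2-TZVP//B3LYP-D3(BJ)/def2-SVP in the gas phase, in electronic energy, between the separate, relaxed molecules of the two sides.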